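`O=[C:3]=[CH:1]F.CC(C)[CH:2]=[O:4]`

What does replacing the fluoro group on C1 of a ketene by a trifluoromethyl group do to the barrier of its addition to an aldehyde?

The fluoro member starts from `O=[C:3]=[CH:1]F`, the trifluoromethyl member from `O=[C:3]=[CH:1]C(F)(F)F`, and both add to `CC(C)[CH:2]=[O:4]`. As drawn, the varied group sits directly on C1, the terminal ketene carbon, and that atom gains a new bond: C1-C2 forms. C3, the central ketene carbon, stands next to it, and C3-O4 forms as well. The aldehyde carbon C2 bears the isopropyl group. C1-C3 drops to a single bond, and C2-O4 drops to a single bond. Each product holds a four-membered ring.

From the structures, the forecaster reasoned that both groups would pull electron density out of the ketene. It thought that the barrier would turn on how electrophilic C3 was and on how well the group on C1 could take up negative charge. Fluorine was expected to push density back through its lone pairs and to repel a charge next to it. The forecaster judged that the trifluoromethyl group would act purely as an acceptor and would spread the charge into its carbon-fluorine antibonding orbitals. The forecaster concluded that the trifluoromethyl member would have the lower barrier, and it guessed a size for that gap.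

What follows is electronic energy at ωB97M-V/def2-TZVP on geometries from B3LYP-D3(BJ)/def2-SVP in the gas phase wherever nothing else is named, with each barrier counted from the separated molecules. The blind forecast that the trifluoromethyl member would have the lower barrier does not hold: the barrier in electronic energy above the separated molecules at ωB97M-V/def2-TZVP//B3LYP-D3(BJ)/def2-SVP in the gas phase for the trifluoromethyl member, 21.3 kcal/mol, is higher than that for the fluoro member, 11.3 kcal/mol. On the size of the gap, the blind forecast of 2.0 kcal/mol for the gap by which the trifluoromethyl member would lie below the other, both barriers taken in electronic energy above the separated molecules at ωB97M-V/def2-TZVP//B3LYP-D3(BJ)/def2-SVP in the gas phase, came out 12.0 kcal/mol too large. In the calculation, the barrier in electronic energy above the separated molecules at ωB97M-V/def2-TZVP//B3LYP-D3(BJ)/def2-SVP in the gas phase of the trifluoromethyl member lies 10.0 kcal/mol above that of the fluoro member. For comparison, the barrier in electronic energy above the separated molecules at B3LYP-D3(BJ)/def2-SVP in the gas phase for the fluoro member, 8.0 kcal/mol, is lower than that for the trifluoromethyl member, 17.4 kcal/mol.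

Now the transition states. The bond orders are of Wiberg's kind, in the IAO basis and the charges are IAO charges, at B3LYP-D3(BJ)/def2-SVP. The varied group sits on C1, and C1-C2 is one of the two forming bonds, with C3-O4 the other. For this pair of bonds, the mean share of their change in bond order that the two forming bonds have made at the transition state of the trifluoromethyl member, 41%, is larger than that at the transition state of the fluoro member, 30%. On the position along the path, the transition state of the fluoro member is early, and the transition state of the trifluoromethyl member is central.

The charges come next. At the atom that bears the group, the charge on C1 at the transition state of the trifluoromethyl member, -0.39 e, is more negative than that at the transition state of the fluoro member, -0.05 e. At its neighbour, the charge on C3 at the transition state of the trifluoromethyl member, 0.47 e, is more positive than that at the transition state of the fluoro member, 0.41 e. The two members are about the same in the charge on O4 and the synchronicity, all at the transition state.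

As for where the step ends, the reaction energy in electronic energy between the separate, relaxed molecules of the two sides at ωB97M-V/def2-TZVP//B3LYP-D3(BJ)/def2-SVP in the gas phase for the trifluoromethyl member, -33.8 kcal/mol, is higher than that for the fluoro member, -45.8 kcal/mol.

How does the progress of the forming bonds at the transition state go along with the barrier?

In this pair the lower barrier in electronic energy above the separated molecules at ωB97M-V/def2-TZVP//B3LYP-D3(BJ)/def2-SVP in the gas phase goes with the smaller mean share of their change in bond order that the two forming bonds have made at the transition state.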